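The same two molecules stand at the start of both paths discussed here: the dipole `[CH:3]#[N+:5][S-:1]` and the aldehyde `c1csc([CH:2]=[O:9])c1`. In the dipole, C3 carries one hydrogen and a triple bond to N5, N5 bears the positive formal charge, and S1 at the other end bears the negative one. The aldehyde brings C2, which stands on the thiophene ring, and O9, joined to C2 by a double bond. Each partner thus offers two reacting atoms, and two pairings are open. What differs between the paths is which atom goes to which; N5 stays in the middle of the dipole and takes no new bond on either path.

The carbon to dipole sulfur path is drawn as `[CH:3]#[N+:5][S-:1].c1csc([CH:2]=[O:9])c1>>c1csc([C@H:2]2[S:1][N:5]=[CH:3][O:9]2)c1`. Here S1-C2 forms and C3-O9 forms. The product `[CH:3]1=[N:5][S:1][C@H:2](c2cccs2)[O:9]1` holds a five-membered ring. In that ring C2 is bonded to both S1 and O9, and C3 stands between N5 and O9.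

The carbon to dipole carbon path: this way round is one of two ways in which these two partners could add; calculation alone does not settle which way such partners take in an experiment.

That path is drawn as `[CH:3]#[N+:5][S-:1].c1csc([CH:2]=[O:9])c1>>c1csc([C@H:2]2[CH:3]=[N:5][S:1][O:9]2)c1`. Here C3-C2 forms and S1-O9 forms. The product `[CH:3]1=[N:5][S:1][O:9][C@H:2]1c1cccs1` also holds a five-membered ring. In that ring S1 and O9 are bonded to each other, and C3 stands between N5 and C2. Across the two paths, C3-N5 is drawn triple in the dipole and double in the product, and C2-O9 is drawn double in the aldehyde and single in the product.

Three questions stand open. How far have the new bonds come at each transition state, how high is each barrier, and what sets the two transition states apart?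

Progress along each path is read from bond orders. The bond orders are of Wiberg's kind, in the IAO basis, at B3LYP-D3(BJ)/def2-SVP. How far has each new bond come at the saddle point of the path to the sulfur-bonded ring? C3-O9 has covered 34% of the way to its product bond order at the transition state of the carbon to dipole sulfur path, and S1-C2 has covered 30% of the way to its product bond order. The other path puts the same question to its own pair of bonds. C3-C2 has covered 48% of the way to its product bond order at the transition state of the carbon to dipole carbon path, and S1-O9 has covered 34% of the way to its product bond order.

The energies are next. Read every energy as electronic energy at ωB97M-V/def2-TZVP on geometries from B3LYP-D3(BJ)/def2-SVP in the gas phase unless the sentence names something else, and every barrier as measured from the separated molecules. With that convention in place, how high does each path reach? From the carbon to dipole sulfur path to the carbon to dipole carbon path the barrier in electronic energy above the separated molecules at ωB97M-V/def2-TZVP//B3LYP-D3(BJ)/def2-SVP in the gas phase goes up by 10.9 kcal/mol, from 8.0 kcal/mol to 18.9 kcal/mol. The carbon to dipole sulfur path is favoured over the carbon to dipole carbon path, of the paths computed.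

The two rings are different products, and the next question is how each lies against the starting molecules. The reaction energy in electronic energy between the separate, relaxed molecules of the two sides at ωB97M-V/def2-TZVP//B3LYP-D3(BJ)/def2-SVP in the gas phase on the carbon to dipole sulfur path, -37.7 kcal/mol, is lower than that on the carbon to dipole carbon path, -23.4 kcal/mol.

Then the transition states themselves, taken one question at a time. How far along the way to product does each one stand, judged by its two new bonds? The mean share of their change in bond order that the two forming bonds have made at the transition state of the carbon to dipole carbon path, 41%, is larger than that at the transition state of the carbon to dipole sulfur path, 32%. In the calculation, the transition state of the carbon to dipole sulfur path is early, and the transition state of the carbon to dipole carbon path is central.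

How evenly do the two new bonds grow on each path? The synchronicity at the transition state of the carbon to dipole sulfur path, 0.94, is larger than that at the transition state of the carbon to dipole carbon path, 0.83. For the pair of bonds on the path to the sulfur-bonded ring, the computed structure gives a plain answer: C3-O9 and S1-C2 are about equally far along at the transition state of the carbon to dipole sulfur path.

A second reading of the two barriers comes from the geometry calculation itself: the barrier in electronic energy above the separated molecules at B3LYP-D3(BJ)/def2-SVP in the gas phase on the carbon to dipole carbon path, 14.8 kcal/mol, is higher than that on the carbon to dipole sulfur path, 4.2 kcal/mol.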